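`C=C/[CH:6]=[N+:5](/C)[O-:2].N#C[C:8](C#N)=[CH2:4]>>C=C[C@H:6]1[N:5](C)[O:2][C:8](C#N)(C#N)[CH2:4]1`

`C/[CH:6]=[N+:5](/C)[O-:2].N#C[C:8](C#N)=[CH2:4]>>C[C@H:6]1[N:5](C)[O:2][C:8](C#N)(C#N)[CH2:4]1`

Read from left to right, both reactions drawn here are of one class: each is a 1,3-dipolar cycloaddition of a nitrone to an alkene.

One group separates these two reactions: the vinyl member carries a vinyl group on C6 of the nitrone, and the methyl member carries a methyl group on that same carbon. The rest of the two drawings is shared. In each nitrone, C6 holds one hydrogen and is double-bonded to N5. N5 carries a positive formal charge and a methyl group of its own, and O2, singly bonded to N5, carries a negative formal charge. The partner in both reactions is the same alkene: C8 bears two cyano groups and is double-bonded to C4, a methylene end. Two bonds form, C6-C4 and O2-C8. C6-N5 drops to a single bond, and C4-C8 drops to a single bond. The changed group sits directly on C6, one of the two nitrone atoms that take a new bond. Each product is a neutral five-membered ring of O2, N5, C6, C4 and C8, with both cyano groups on C8 and a methyl group on N5. C6 of the ring keeps the changed group, and the vinyl member's product still has the double bond of its vinyl group.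

Both levels use one set of geometries, optimised at B3LYP-D3(BJ)/def2-SVP; at 1.0 kcal/mol or less a gap counts as too close to call; every barrier below is an electronic energy in the gas phase; a barrier means, for both members, the height above the separated molecules.

At M06-2X/def2-TZVP the barrier is 9.5 kcal/mol for the vinyl member and 6.8 kcal/mol for the methyl member; the gap is 2.7 kcal/mol, and the lower barrier is the methyl member's.

At ωB97M-V/def2-TZVP the calculation gives 8.3 kcal/mol for the vinyl member and 6.5 kcal/mol for the methyl member; between the two lies a gap of 1.8 kcal/mol, the methyl member being the lower.

The change from M06-2X/def2-TZVP to ωB97M-V/def2-TZVP moves the vinyl member's barrier by -1.2 kcal/mol and the methyl member's by -0.3 kcal/mol: the gap (the methyl member's barrier less the vinyl member's) goes from -2.7 kcal/mol to -1.8 kcal/mol and so moves by 0.9 kcal/mol.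

With 268 pairs of 330 reactions of this class counted, 0.7 kcal/mol is the median size of a barrier's move and 0.2 kcal/mol that of a gap's; eight of ten gaps move by 0.5 kcal/mol or less; among the 170 pairs with a called gap at M06-2X/def2-TZVP the order is the same at ωB97M-V/def2-TZVP for 159, the other way round for none and too close to call for 11; the count takes in this pair too.

As for a further pair of this class, what the gap is at M06-2X/def2-TZVP serves as the estimate at ωB97M-V/def2-TZVP, and eight of ten stay within 0.5 kcal/mol of that; the barriers themselves move at least twice as far: 0.7 kcal/mol in the median against 0.2 kcal/mol; what is counted is what the change of level does to a pair's gap, not the error of either level.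

With 0.9 kcal/mol, the move of this pair's gap lies beyond the allowance of 0.5 kcal/mol; the order of the two holds, with the methyl member the lower at M06-2X/def2-TZVP as at ωB97M-V/def2-TZVP.

How often such an estimate holds was counted on some computed cases of the class; for further cases it may hold less often.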